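In `Cl[C:3]#[N+:7][N-:8]c1ccccc1.FC(F)(F)[N:1]=[CH2:2]>>FC(F)(F)[N:1]1[C:3](Cl)=[N:7][N:8](c2ccccc2)[CH2:2]1`, a chlorine atom sits on C3 and a phenyl ring on N8 of the one reactant, while a trifluoromethyl group sits on N1 and two hydrogens on C2 of the other. The step drawn here, read from left to right, is a 1,3-dipolar cycloaddition of a nitrile imine to an imine.

What is each reactant? The nitrile imine `Cl[C:3]#[N+:7][N-:8]c1ccccc1` is an open chain C3, N7, N8 with a triple bond C3-N7 and a single bond N7-N8. N7 carries a formal positive charge and N8 a formal negative charge, and the molecule as a whole is neutral. The imine `[CH2:2]=[N:1]C(F)(F)F` has a double bond N1-C2 and carries no formal charge.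

What stands on the product side? The product `FC(F)(F)N1CN(c2ccccc2)N=C1Cl` is one molecule with a ring of five atoms, three of them from the nitrile imine and two from the imine. It carries no formal charge.

Which bonds are new, and which are gone? Two bonds form: C3-N1 and N8-C2. No bond is lost outright. The triple bond C3-N7 is drawn as a double bond in the product, and N1-C2 drops to a single bond.

What surrounds the reacting atoms in the product? C3 has three neighbours: the chlorine atom, N7 and N1. N1 also has three: C2, C3 and the carbon of the trifluoromethyl group. N8 has N7, C2 and the phenyl ring. C2 is a ring methylene between N1 and N8.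

All energies are electronic energies in the gas phase; only the level of the energy changes: the geometries are those of B3LYP-D3(BJ)/def2-SVP; each reaction energy is taken between the separate, relaxed molecules of the two sides.

This step's reaction energy reads -63.8 kcal/mol at B3LYP-D3(BJ)/def2-SVP and -67.5 kcal/mol at ωB97M-V/def2-TZVP: the reaction energy shifts by -3.7 kcal/mol.

Over 49 counted steps of this class, the median shift is -3.0 kcal/mol, with eight of ten between -4.9 kcal/mol and -1.7 kcal/mol; this step, one of those counted, lies inside that span.

For a further step of this class, its reaction energy at B3LYP-D3(BJ)/def2-SVP less 3.0 kcal/mol stands for the one at ωB97M-V/def2-TZVP, with a margin of 1.9 kcal/mol, as far as that span reaches from the median; such a margin covers the move from one level to the other and says nothing of the error left at the second.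

Worked on this step, -63.8 kcal/mol less 3.0 kcal/mol makes -66.8 kcal/mol; the calculation at ωB97M-V/def2-TZVP has -67.5 kcal/mol, 0.7 kcal/mol away, inside the margin.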